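`O=C1CC[N+:6](=[CH2:1])[N-:4]1.CCO[C:8]#[CH:3]>>CCO[C:8]1=[CH:3][CH2:1][N:6]2CCC(=O)[N:4]21`

`O=C1CC[N+:6](=[CH2:1])[N-:4]1.COC[C:8]#[CH:3]>>COC[C:8]1=[CH:3][CH2:1][N:6]2CCC(=O)[N:4]21`

As drawn, from left to right, either reaction is a 1,3-dipolar cycloaddition of an azomethine imine to an alkyne.

The azomethine imine is the same molecule in the ethoxy member and in the methoxymethyl member: a five-membered ring that holds two adjacent nitrogens, two methylene carbons and a carbonyl carbon. N4 carries the formal negative charge and is bonded to the carbonyl carbon; N6 carries the formal positive charge and is double-bonded to the exocyclic methylene carbon C1. The partner in each member is a terminal alkyne, with the hydrogen on C3 and the varied group on C8. The bond changes are the same in the two reactions. C1-C3 forms and N4-C8 forms, C1-N6 drops to a single bond, and C3-C8 drops to a double bond. No bond breaks as drawn. The one group that is changed stands on C8, an atom of the new N4-C8 bond. In the ethoxy member, the oxygen of the ethoxy group is bonded directly to C8; in the methoxymethyl member, a methylene carbon is bonded to C8 and carries the oxygen of the methoxy unit. Each product is a bicycle of two five-membered rings that share a nitrogen-nitrogen bond. The new ring runs through N4, C8, C3, C1 and N6, with the varied group on C8.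

Electronic energy and the gas phase apply to every barrier here; the two barriers have the same kind of zero: the separated molecules; gaps of 1.0 kcal/mol or less are left uncalled; the energies at both levels rest on the geometries optimised at B3LYP-D3(BJ)/def2-SVP.

The ethoxy member's barrier stands at 7.1 kcal/mol and the methoxymethyl member's at 8.5 kcal/mol at M06-2X/def2-TZVP: the two lie 1.4 kcal/mol apart, and the ethoxy member has the lower barrier.

At ωB97M-V/def2-TZVP the barrier is 5.8 kcal/mol for the ethoxy member and 7.5 kcal/mol for the methoxymethyl member; between the two lies a gap of 1.7 kcal/mol, the ethoxy member being the lower.

From M06-2X/def2-TZVP to ωB97M-V/def2-TZVP the ethoxy member's barrier moves by -1.3 kcal/mol and the methoxymethyl member's by -1.0 kcal/mol; the methoxymethyl member's barrier less the ethoxy member's makes a gap of +1.4 kcal/mol before the change and of +1.7 kcal/mol after, a move of 0.3 kcal/mol.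

With 158 pairs of 167 reactions of this class counted, by size, the median move is 1.0 kcal/mol for a barrier and 0.2 kcal/mol for a gap, and eight gaps of ten move by 0.3 kcal/mol or less; the order that is called at M06-2X/def2-TZVP, in 119 pairs, stands at ωB97M-V/def2-TZVP in 119, is turned round in none and is too close to call in none; this pair is among those counted.

As for a further pair of this class, take the gap at M06-2X/def2-TZVP as the estimate of the gap at ωB97M-V/def2-TZVP, usually to within 0.3 kcal/mol; a single barrier is another matter: its median move, 1.0 kcal/mol, is at least twice the gap's, 0.2 kcal/mol; none of these numbers says how accurate either level is.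

With 0.3 kcal/mol, the move of this pair's gap lies within the allowance of 0.3 kcal/mol; and the order stands: the lower barrier is the ethoxy member's at M06-2X/def2-TZVP and at ωB97M-V/def2-TZVP.

How often such an estimate holds was counted on some computed cases of the class; for further cases it may hold less often.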